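How far have the two new bonds of a four-membered ring come at the saddle point when a carboxylic acid carbonyl group adds across the double bond of an enamine? The case is `C[C:7](O)=[O:8].C/[CH:9]=[C:5](/C)N>>C[C@@:7]1(O)[O:8][C@H:9](C)[C@:5]1(C)N`, in which `CC(=O)O` and `C/C=C(/C)N` give the single product `C[C@H]1O[C@@](C)(O)[C@@]1(C)N`.

The drawn structures fix what has to change. C7 is the carbonyl carbon of the acid and bears a methyl group and a hydroxyl group; O8 is its doubly bonded oxygen. C5 carries the amino group and a methyl group, and C9 carries a methyl group and a hydrogen. Two bonds form: C7-C5 forms and O8-C9 forms. C5-C9 drops to a single bond, and C7-O8 drops to a single bond. The product is therefore an oxetane, with hydroxyl and amino groups on neighbouring ring carbons. At the transition state the reacting atoms form a ring of four atoms. What the drawing leaves open is the geometry of that ring, the share of change each new bond has made there, and the energy cost.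

The RGD1 data set reports no path followed from this saddle point at a DFT level; it assigned the saddle point to this reaction with a trained classifier. The saddle point and the energies are the set's: electronic energies at B3LYP-D3/TZVP in the gas phase, each side as the set optimised it, each molecule on its own. Ours, at B3LYP-D3(BJ)/def2-SVP on the set's geometries, are the bond orders (Wiberg, IAO basis) and the IAO charges.

The optimised saddle point shows 1.97 Å for C7-C5 and 2.04 Å for O8-C9 at the transition state. How do these distances translate into bonding? In terms of bond order, the bond order of O8-C9 at the transition state, 0.29, is smaller than that of C7-C5, 0.44. Set against the change each bond makes between reactant and product, C7-C5 stands at 48% of its change in bond order at the transition state, and O8-C9 stands at 31% of its change in bond order. What of the two bonds drawn double in the reactants? The analysis assigns a C5-C9 bond order of 1.20 at the transition state and a C7-O8 bond order of 1.21. On the two new bonds jointly, the two forming bonds have made 40% of their change in bond order on average, and the saddle point is early.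

How high, then, is the saddle point? The computed energies place a 57.6 kcal/mol barrier above the separate reactants. For the balance between the two sides the calculation gives a reaction energy of 9.5 kcal/mol. Opening the oxetane again, the back reaction, faces a reverse barrier of 48.1 kcal/mol above the product.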